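Let us look at what is on the board: `O=S(=O)(/C=C/c1[c:4]([Cl:2])nccc1)c1cc(F)ccc1.c1ccn[n-:6]1>>c1cn[n:6](c1)-[c:4]1ncccc1/C=C/S(=O)(=O)c1cccc(F)c1.[Cl-:2]`. C4 is a carbon of the pyridine ring, and it carries Cl2. One neighbour of C4 is the ring nitrogen. The other neighbour is a ring carbon that bears an alkene, and the far alkene carbon carries a sulfonyl group with a fluorophenyl ring on it. The pyrazolide is a five-membered ring with two adjacent nitrogens. The formal negative charge sits on N6. In kind, the step is an attack by an anion on a halogen-bearing aromatic carbon. Two bonds change: C4-N6 forms and C4-Cl2 breaks.

What would one expect from these structures? The forecaster reasoned that the ring nitrogen and the alkenyl sulfone group would take up the incoming negative charge. The forecaster argued that chloride would be a good leaving group, so a high barrier should be unlikely. The forecaster reasoned that the pyrazolide would have to give up its attraction to the substrate. For the geometry, the forecaster pictured a fairly advanced attack by N6 with only moderate stretching of C4-Cl2, because the ring could hold the charge. It expected C4 to become partly tetrahedral and Cl2 to begin carrying charge.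

Now we turn to the calculation and its saddle point. GFN2-xTB supplied charges and Wiberg bond orders. For the breaking bond the calculation finds C4-Cl2 of length 1.75 Å at the reactant end of the path. Beside that we set C4-N6 at 2.04 Å and C4-Cl2 at 1.77 Å at the saddle. For the forming bond, the guess of 1.85 Å for C4-N6 was 0.19 Å too short. The forecast of 2.05 Å for C4-Cl2 came out 0.28 Å too long. The same structure gives a C4-N6 bond order of 0.36 and a C4-Cl2 bond order of 0.93. Which partner gives electrons? The pyrazolide has given up charge at the transition state, and the substrate has taken up charge at the transition state. In the new bond we find a C4-N6 length of 1.42 Å in the path's last minimum.

How large is the barrier? OrbMol v2 (a neural network potential) provided coordinates and energies. Counting starts at the complex of the two partners, in gas-phase free energy (298 K and 1 atm, Grimme's treatment of low modes), except where stated. The step carries an 18.5 kcal/mol barrier. The blind forecast of 13.0 kcal/mol for the barrier came out 5.5 kcal/mol too low. And where does the step finish? For the whole step the computation returns a reaction energy of -17.0 kcal/mol, from one end of the path to the other, the products staying together as one complex. The path began from a single initial conformer. The potential was trained to match ωB97M-V in def2-TZVPD. A fit to DFT on like steps lowered the energy of the saddle point by three tenths of a kcal/mol.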